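The bonds to make and break can be read straight off `c1coc(N=[C:2]=[N:1]c2ccco2)c1.[O:4]=[CH:3][OH:5]>>c1coc(/N=[C:2](/[NH:1]c2ccco2)[O:4][CH:3]=[O:5])c1`: N1-H5 and C2-O4 have to form, and O5-H5 has to break. As drawn, from left to right, this step is an addition of a carboxylic acid to a carbodiimide over a ring of six, giving the O-acylisourea. On the left stand two separate molecules. One is `[C:2](=Nc1ccco1)=[N:1]c1ccco1`, the carbodiimide, a chain of nitrogen, carbon and nitrogen joined by two double bonds, with C2 as its middle carbon and N1 as one of its two nitrogens. Each nitrogen carries a furan ring, attached through the ring carbon next to the ring oxygen, and the two ends are drawn alike. The other is `[O:4]=[CH:3][OH:5]`, formic acid: C3 carries one hydrogen, O4 is the carbonyl oxygen, and O5 is the hydroxyl oxygen that holds H5. On the right stands one molecule, `[O:5]=[CH:3][O:4]/[C:2](=N\c1ccco1)[NH:1]c1ccco1`, the O-acylisourea. H5 is bonded to O5 on the left and to N1 on the right, so N1 carries a hydrogen beside its furan ring in the product. N1-C2 drops to a single bond. In the product, the double bond at C2 runs to the unlabelled nitrogen, and its single bonds run to N1 and O4. O4-C3 drops to a single bond, and C3-O5 rises to a double bond. The formyl group of the product is bonded to C2 through O4, and O5 is its carbonyl oxygen. The class is one in which two molecules become one; for both reaction energies the reactant side's energy is taken off the product side's: a difference between the separate, relaxed molecules of the two sides; a single level serves throughout, B3LYP-D3(BJ)/def2-SVP in the gas phase, for geometries and harmonic frequencies too. The electronic reaction energy of this step, -19.2 kcal/mol, becomes -16.6 kcal/mol with zero-point energy: the correction amounts to +2.6 kcal/mol. Every vibration keeps some energy even at absolute zero, its zero-point energy, and the correction is the change of that energy; one molecule made from two has more vibrations than the two had together. For the 30,156 computed steps of whatever class in which two molecules become one, the largest with 28 non-hydrogen atoms, the middle one of the corrections is +4.5 kcal/mol; four in five stay between +3.4 kcal/mol and +5.6 kcal/mol; for a similar step of a class not counted here the rule by the count of molecules says: add 4.5 kcal/mol to its electronic reaction energy; margin 1.1 kcal/mol. That margin comes from the classes counted, most of them cycloadditions, and holds less often outside them. Narrowed to this class (71 counted steps) the median correction is +2.7 kcal/mol and four in five fall between +2.5 kcal/mol and +3.0 kcal/mol; this step's own correction lies inside that range. For a further step of the class: add 2.7 kcal/mol to its electronic reaction energy to obtain the one with zero-point energy; margin 0.3 kcal/mol, and at least four in five of the counted corrections lie that near the median; such a margin covers the correction alone and says nothing of how accurate either reaction energy is. On this step the rule by the count of molecules gives -14.7 kcal/mol against -16.6 kcal/mol computed: 1.9 kcal/mol apart, outside the count's margin of 1.1 kcal/mol. By the class's median, -19.2 kcal/mol plus 2.7 kcal/mol, the estimate for this step is -16.5 kcal/mol: a gap of 0.1 kcal/mol to the computed -16.6 kcal/mol, inside the class's margin of 0.3 kcal/mol; of the two the class's rule lands nearer.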